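The forecaster could see the two drawn structures, the list of bonds that change, and the level and medium at which an answer was wanted; it could see no energy, no geometry and no bond order. The reactant is `[H]/[N:2]=[C:3](/[CH:1]=[CH:8]\C)[NH2:7]`. In it the amino nitrogen N7 sits on C3, C3 carries a double bond to N2, and C3 is joined through C1 to C8, the alkene carbon that bears the methyl group. The product is `C[C@@H:8]([CH:1]=[C:3]=[NH:2])[NH2:7]`. Reading one drawing against the other, N7-C8 forms and C3-N7 breaks. The amino group thus moves from one end of the three-carbon chain C3, C1, C8 to the other. C1-C8 drops to a single bond, and C3-C1 rises to a double bond. N2, C3 and C1 end as a cumulated unit, and C8 ends as a saturated carbon with four different neighbours.

From this the forecaster reasoned toward a barrier. It pictured N7 bridging C3 and C8 across C1 in a roughly four-membered arrangement, with the lone pair on nitrogen expected to ease the shift somewhat. The forecaster argued that such a bridged geometry would keep the nitrogen distant from both carbons and that giving up the conjugated amidine for a cumulated unit and a plain amine would cost energy. A high barrier was therefore expected.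

On the geometry, the forecaster thought that C3-N7 should be stretched well beyond a normal single bond at the saddle point. The new N7-C8 contact was expected to be of like length and somewhat the longer of the two, since to the forecaster the alkene carbon would only be starting to pyramidalise. The forecaster assumed that breaking and making would run nearly in parallel, and it reasoned that both would be about equally developed at the top. Its guess for the position of the saddle point was central.

The optimised saddle point can now be taken item by item, beginning with its outline. Four of the five labelled atoms, N7, C3, C1 and C8, form a ring there, and the C3-N2 bond lies outside that ring. For the new bond, the computed structure has N7-C8 measuring 1.88 Å at the transition state, on the way to N7-C8 measuring 1.46 Å at the product end of the path. The blind forecast of 2.05 Å for N7-C8 at the transition state is 0.17 Å longer than the calculated value. The bond that has to be given up starts with C3-N7 measuring 1.39 Å at the reactant end of the path, and the saddle point shows C3-N7 measuring 1.54 Å at the transition state. On this distance, the forecast of 1.98 Å for C3-N7 is 0.44 Å longer than the calculated value.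

Lengths alone leave open how much of each bond is present, and for that question a convention is needed: by bond order is meant the Wiberg bond order in the IAO basis, by charge the IAO charge, at B3LYP-D3(BJ)/def2-SVP. The calculation assigns an N7-C8 bond order of 0.57 at the transition state and a C3-N7 bond order of 0.86. Counted as shares of the whole change, N7-C8 has made 55% of its change in bond order, while C3-N7 has made 25% of its change in bond order. As for the sequence over the whole course, along the path C3-N7 lags behind N7-C8, and the path runs in two stages through a single transition state, with no minimum between them. Making is thus ahead of breaking, against the forecaster's guess that the two would run nearly in parallel and be about equally developed. The chain responds as well, with a C1-C8 bond order of 1.26 at the transition state and a C3-C1 bond order of 1.31; the bond outside the ring shows a C3-N2 bond order of 1.72. The charges place N7 at a charge of -0.50 e on N7 at the reactant end of the path and a charge of -0.39 e on N7 at the transition state, and C8 goes from a charge of -0.12 e on C8 at the reactant end of the path to a charge of 0.07 e on C8 at the transition state. For the pair of bonds that are made and given up, the two forming and breaking bonds have made 40% of their change in bond order on average. Regarding where the saddle point lies along the path, the blind forecast that the transition state would be central does not hold: the saddle point is early.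

What remains is the height of the climb. A word on conventions comes ahead of it: what follows is electronic energy at M06-2X/def2-TZVP on geometries from B3LYP-D3(BJ)/def2-SVP in the gas phase wherever nothing else is named, with each barrier counted from the minimum at the reactant end of the path. Between the two end points the path spans a 17.3 kcal/mol reaction energy in electronic energy between the minima at the two ends of the path at M06-2X/def2-TZVP//B3LYP-D3(BJ)/def2-SVP in the gas phase. For the climb itself the result is a 68.3 kcal/mol barrier in electronic energy above the minimum at the reactant end of the path at M06-2X/def2-TZVP//B3LYP-D3(BJ)/def2-SVP in the gas phase. Set against this figure, the blind forecast of 52.0 kcal/mol for the barrier in electronic energy above the minimum at the reactant end of the path at M06-2X/def2-TZVP//B3LYP-D3(BJ)/def2-SVP in the gas phase lies 16.3 kcal/mol under the calculated value.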